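For the step `CO[C@@H:9]1[C:3](=O)[CH:6]=[C:8]1C>>CO/[CH:9]=[C:8](\C)[CH:6]=[C:3]=O`, what barrier does each level of theory give, and how far does each number stand from that of the level at which the geometry was found?

In the reactant `CO[C@@H:9]1[C:3](=O)[CH:6]=[C:8]1C`, C9 carries the methoxy group and one hydrogen, C3 is the carbonyl carbon, C6 carries one hydrogen and C8 carries the methyl group. The ring has four atoms: C3, C6, C8 and C9. The methoxy group therefore stands on one end of the bond that is to go, the carbonyl oxygen on the other end, and the methyl group on C8, the ring neighbour of C9. The product `CO/[CH:9]=[C:8](\C)[CH:6]=[C:3]=O` has no ring. C3-C9 breaks, C3-C6 rises to a double bond, C8-C9 rises to a double bond, and C6-C8 drops to a single bond.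

As drawn, from left to right, this step is an electrocyclic ring opening of a cyclobutenone to a vinylketene.

How high is the saddle point between these two structures, and how do the two sides stand to each other in energy? The level is B3LYP-D3(BJ)/def2-SVP in the gas phase and the energies are given in electronic energy, unless something else is named; a barrier is counted from the reactant at its lowest located minimum. The saddle point and the minima on both sides were optimised at B3LYP-D3(BJ)/def2-SVP, and every other level is a single point on those geometries.

For the height of the saddle point, with the saddle point and the minima on both sides kept as optimised at B3LYP-D3(BJ)/def2-SVP, the barrier in electronic energy above the reactant at its lowest located minimum in the gas phase comes to 22.0 kcal/mol at B3LYP-D3(BJ)/def2-SVP, 22.6 kcal/mol at B3LYP/6-31G(d), 25.0 kcal/mol at M06-2X/def2-TZVP, 23.4 kcal/mol at PBE0-D3(BJ)/def2-TZVP, 25.7 kcal/mol at ωB97M-V/def2-TZVP and 25.6 kcal/mol at ωB97X-D/def2-TZVP.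

Now the reaction energies, in the same sequence of levels. The step carries a -3.6 kcal/mol reaction energy in electronic energy between the separate, relaxed molecules of the two sides at B3LYP-D3(BJ)/def2-SVP in the gas phase. The first two single points give a -1.7 kcal/mol reaction energy in electronic energy between the separate, relaxed molecules of the two sides at B3LYP/6-31G(d)//B3LYP-D3(BJ)/def2-SVP in the gas phase and a -3.1 kcal/mol reaction energy in electronic energy between the separate, relaxed molecules of the two sides at M06-2X/def2-TZVP//B3LYP-D3(BJ)/def2-SVP in the gas phase. Next come a -0.1 kcal/mol reaction energy in electronic energy between the separate, relaxed molecules of the two sides at PBE0-D3(BJ)/def2-TZVP//B3LYP-D3(BJ)/def2-SVP in the gas phase and a -0.2 kcal/mol reaction energy in electronic energy between the separate, relaxed molecules of the two sides at ωB97M-V/def2-TZVP//B3LYP-D3(BJ)/def2-SVP in the gas phase. The sequence closes with a -0.3 kcal/mol reaction energy in electronic energy between the separate, relaxed molecules of the two sides at ωB97X-D/def2-TZVP//B3LYP-D3(BJ)/def2-SVP in the gas phase.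

What remains is the distance of each level from the geometry's own level, taken in the same sequence. What does B3LYP/6-31G(d) do to the barrier? In electronic energy in the gas phase, the change from B3LYP-D3(BJ)/def2-SVP to B3LYP/6-31G(d)//B3LYP-D3(BJ)/def2-SVP moves the barrier, counted from the reactant at its lowest located minimum, by 0.6 kcal/mol, which counts as about the same. And M06-2X/def2-TZVP? In electronic energy in the gas phase, the change from B3LYP-D3(BJ)/def2-SVP to M06-2X/def2-TZVP//B3LYP-D3(BJ)/def2-SVP raises the barrier, counted from the reactant at its lowest located minimum, by 2.9 kcal/mol. What of PBE0-D3(BJ)/def2-TZVP? In electronic energy in the gas phase, the change from B3LYP-D3(BJ)/def2-SVP to PBE0-D3(BJ)/def2-TZVP//B3LYP-D3(BJ)/def2-SVP raises the barrier, counted from the reactant at its lowest located minimum, by 1.4 kcal/mol. How far does ωB97M-V/def2-TZVP stand from it? In electronic energy in the gas phase, the change from B3LYP-D3(BJ)/def2-SVP to ωB97M-V/def2-TZVP//B3LYP-D3(BJ)/def2-SVP raises the barrier, counted from the reactant at its lowest located minimum, by 3.7 kcal/mol. And ωB97X-D/def2-TZVP, the last in the sequence? In electronic energy in the gas phase, the change from B3LYP-D3(BJ)/def2-SVP to ωB97X-D/def2-TZVP//B3LYP-D3(BJ)/def2-SVP raises the barrier, counted from the reactant at its lowest located minimum, by 3.6 kcal/mol.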